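`C1CCC(/[CH:6]=[CH:2]/[O:5][CH2:4][C:8]#[CH:9])C1`

A: Take the ring of six atoms in which the bonds change at the transition state: C6, C2, O5, C4, C8 and C9. The step as drawn is `C1CCC(/[CH:6]=[CH:2]/[O:5][CH2:4][C:8]#[CH:9])C1>>C1CCC([C@H:6]([CH:9]=[C:8]=[CH2:4])[CH:2]=[O:5])C1`.

B: Walk me round that ring, using the structures alone.

A: In the reactant, C6 and C2 share the double bond, O5 bridges C2 and C4, and C8 and C9 share the triple bond. C6 carries the saturated carbon ring throughout. C6-C9 forms and O5-C4 breaks. C2-O5 rises to a double bond, C4-C8 rises to a double bond, C8-C9 drops to a double bond, and C6-C2 drops to a single bond. In the product, C2 is a carbonyl carbon, and C9, C8 and C4 make up the allene.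

A: As drawn, from left to right, this step is a propargyl Claisen-type [3,3]-sigmatropic rearrangement to an allene.

B: Two questions remain open. How high is the saddle point, and does "the barrier" stay one number when the kind of energy changes?

A: We need a convention for that: barriers are counted from the reactant at its lowest located minimum; unless something else is named they are given in electronic energy, in the gas phase, at ωB97M-V/def2-TZVP//B3LYP-D3(BJ)/def2-SVP. For this saddle point, the calculation gives a 30.8 kcal/mol barrier in electronic energy above the reactant at its lowest located minimum at ωB97M-V/def2-TZVP//B3LYP-D3(BJ)/def2-SVP in the gas phase.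

B: What comes next if we go beyond the bare electronic energy?

A: Zero-point energy comes next, and with it the step has a 28.9 kcal/mol barrier in electronic energy with zero-point energy above the reactant at its lowest located minimum at ωB97M-V/def2-TZVP//B3LYP-D3(BJ)/def2-SVP in the gas phase.

B: And enthalpy?

A: Here we find a 28.6 kcal/mol barrier in enthalpy above the reactant at its lowest located minimum at ωB97M-V/def2-TZVP//B3LYP-D3(BJ)/def2-SVP in the gas phase.

B: Now the quantity people usually mean. What exactly is it?

A: The free energy of activation is the difference in Gibbs energy between the transition state and the reactant. The harmonic treatment places it as a 29.7 kcal/mol barrier in free energy (harmonic, 1 atm) above the reactant at its lowest located minimum at ωB97M-V/def2-TZVP//B3LYP-D3(BJ)/def2-SVP in the gas phase.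

B: How does the treatment of low modes enter?

A: That treatment yields a 29.4 kcal/mol barrier in free energy (low modes after Grimme, 1 atm) above the reactant at its lowest located minimum at ωB97M-V/def2-TZVP//B3LYP-D3(BJ)/def2-SVP in the gas phase.

B: And what of the standard state?

A: Taking the harmonic treatment again, the step has a 29.7 kcal/mol barrier in free energy (harmonic, 1 M) above the reactant at its lowest located minimum at ωB97M-V/def2-TZVP//B3LYP-D3(BJ)/def2-SVP in the gas phase. Taking the low modes again, it has a 29.4 kcal/mol barrier in free energy (low modes after Grimme, 1 M) above the reactant at its lowest located minimum at ωB97M-V/def2-TZVP//B3LYP-D3(BJ)/def2-SVP in the gas phase.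

B: Where does the step lead once it is over the saddle point?

A: The step has a reaction energy in electronic energy between the minima at the two ends of the path at ωB97M-V/def2-TZVP//B3LYP-D3(BJ)/def2-SVP in the gas phase that comes to -22.7 kcal/mol. It also has a reaction energy in electronic energy between the minima at the two ends of the path at B3LYP-D3(BJ)/def2-SVP in the gas phase that comes to -23.9 kcal/mol.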